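How high is the barrier of the step `C/[N:5]=[CH:7]/[C:2](C(F)(F)F)=[N+:8]=[N-:6]>>C[n:5]1[cH:7][c:2](C(F)(F)F)[n:8][n:6]1`, how long is N5-N6 at its transition state, and where on the path does that transition state lie?

The forecaster thought of the molecule as a chain of five atoms running from the imine nitrogen N5 to the terminal diazo nitrogen N6, and it reasoned that this chain would close on itself. As drawn, from left to right, this step is a ring closure of an alpha-diazoimine to a 1,2,3-triazole.

The drawing can be read first. N5 carries the methyl group and is double-bonded to C7, which carries one hydrogen. C7 is bonded to C2, and C2 carries the trifluoromethyl group. C2 is double-bonded to N8, and N8 is double-bonded to N6, with a positive formal charge on N8 and a negative one on N6. The drawn product holds a five-membered ring. Both sides of the drawing contain the same atoms, and the one new connection is N5-N6, so N5-N6 forms as the chain closes.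

The forecaster reasoned that the lone pair on N5 would attack N6. It judged that the methyl group drawn trans to C2 would leave this lone pair pointing toward the diazo side. It assumed that the chain would need only a cheap turn about C7-C2 to reach closing distance. The methyl group on N5 was thought to keep the lone pair available. The forecaster reasoned that the trifluoromethyl group would withdraw electron density, and it concluded that N6 should be more electrophilic and the closure easy. The triazole product should make the step strongly downhill, and the transition state should therefore come early. The forecaster pictured a ring still wide open at that point, with the new nitrogen-nitrogen bond only starting to form. The forecaster inferred a barrier height from the easy closure and the downhill step, and it inferred a length for the forming N5-N6 bond from the early position.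

The answer now turns from these structures to the calculation. The optimised structure has a single imaginary frequency of 178i cm-1, and the path runs in one stage. For the energies, barriers are counted from the minimum at the reactant end of the path; unless something else is named they are given in free energy (low modes after Grimme, 1 atm), in the gas phase, at PBE0-D3(BJ)/def2-TZVP//B3LYP-D3(BJ)/def2-SVP.

The first quantity to settle is the overall change of the step. For this the calculation has a reaction energy of -25.2 kcal/mol in free energy (low modes after Grimme, 1 atm) between the minima at the two ends of the path at PBE0-D3(BJ)/def2-TZVP//B3LYP-D3(BJ)/def2-SVP in the gas phase.

The second quantity is the height of the climb, and the surrounding medium can be dealt with at the outset. Going from the gas phase to the SMD (solvation model based on density) continuum model of toluene at B3LYP-D3(BJ)/def2-SVP, in electronic energy, moves the barrier, counted from the reactant at its lowest located minimum, by 0.6 kcal/mol, which counts as about the same. Going from the gas phase to the SMD (solvation model based on density) continuum model of acetonitrile at B3LYP-D3(BJ)/def2-SVP, in electronic energy, moves the barrier, counted from the reactant at its lowest located minimum, by 0.6 kcal/mol, which counts as about the same. For the height itself, keeping the structures of the saddle point and of the minima on both sides as B3LYP-D3(BJ)/def2-SVP gave them, the barrier in free energy (low modes after Grimme, 1 atm) above the minimum at the reactant end of the path in the gas phase is 6.8 kcal/mol at B3LYP-D3(BJ)/def2-SVP, 8.1 kcal/mol at B3LYP-D3(BJ)/def2-TZVP, 10.6 kcal/mol at M06-2X/6-311+G(d,p), 7.1 kcal/mol at PBE0-D3(BJ)/def2-SVP and 8.1 kcal/mol at PBE0-D3(BJ)/def2-TZVP. The blind forecast of 11.0 kcal/mol for the barrier in free energy (low modes after Grimme, 1 atm) above the minimum at the reactant end of the path at PBE0-D3(BJ)/def2-TZVP//B3LYP-D3(BJ)/def2-SVP in the gas phase was 2.9 kcal/mol too high.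

The third quantity is the distance across the closing ring. Here the calculation has an N5-N6 distance of 1.35 Å at the product end of the path, set against an N5-N6 distance of 2.33 Å at the transition state. The forecast of 2.10 Å for N5-N6 was 0.23 Å too short.

The last question concerns the electrons and the bonds of the chain. Bond orders are Wiberg bond orders in the IAO basis and charges are IAO charges, at B3LYP-D3(BJ)/def2-SVP. The two nitrogen ends of the chain come first. The computed charges include N5 with a charge of -0.29 e at the reactant end of the path and N5 with a charge of -0.25 e at the transition state. The other end has N6 with a charge of -0.04 e at the reactant end of the path and N6 with a charge of -0.02 e at the transition state.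

The bonds of the chain come next. The optimised structure has N5-N6 with a bond order of 0.28, C7-C2 with a bond order of 1.14 and N5-C7 with a bond order of 1.78. Another bond of the chain appears as N8-N6 with a bond order of 2.26. For the new bond, N5-N6 has made 19% of its change in bond order. The blind forecast that the transition state would be early holds: this is an early transition state.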